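`O=[N+]([O-])c1ccc(/[CH:8]=[S+:4]/[O-:3])cc1.FC(F)(F)[C:6]#[CH:5]>>O=[N+]([O-])c1ccc([C@H:8]2[S:4][O:3][C:6](C(F)(F)F)=[CH:5]2)cc1`

`CC(C)/[CH:8]=[S+:4]/[O-:3].FC(F)(F)[C:6]#[CH:5]>>CC(C)[C@H:8]1[S:4][O:3][C:6](C(F)(F)F)=[CH:5]1`

The two reactions drawn here belong to one class: read from left to right, each is a 1,3-dipolar cycloaddition of a sulfine (a thiocarbonyl oxide) to an alkyne.

The single change between the two structures is the group on C8, an atom that gains a bond in the reaction: the 4-nitrophenyl member carries a 4-nitrophenyl group there, the isopropyl member an isopropyl group. The 4-nitrophenyl group is a benzene ring joined to C8 through one ring carbon, with a nitro group on the ring carbon opposite. The isopropyl group is joined to C8 through its central carbon, which bears two methyl groups. Apart from that group, each sulfine is drawn alike: C8 bears one hydrogen and is double-bonded to S4, and S4, with a formal positive charge, is bonded to O3, with a formal negative charge. The partner in both reactions is the same terminal alkyne, with a hydrogen on C5 and a trifluoromethyl group on C6. Two bonds form, C8-C5 and O3-C6, joining the ends of the sulfine's three-atom chain to the two alkyne carbons. No bond is drawn as breaking. C8-S4 drops to a single bond, and C5-C6, a triple bond in the alkyne, is a double bond in the product. Each product is a five-membered ring of C8, S4, O3, C6 and C5, neutral as drawn, with S4 and O3 as neighbours.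

The barriers are told in electronic energy, in the gas phase; for either member a barrier is the height above the separated molecules; which barrier is the lower is said only for gaps over 1.0 kcal/mol; the energies at both levels rest on the geometries optimised at B3LYP-D3(BJ)/def2-SVP. At B3LYP-D3(BJ)/def2-SVP the barrier is 9.1 kcal/mol for the 4-nitrophenyl member and 9.2 kcal/mol for the isopropyl member; at 0.1 kcal/mol apart the two are too close to call. At ωB97M-V/def2-TZVP one finds a barrier of 17.7 kcal/mol for the 4-nitrophenyl member and of 19.2 kcal/mol for the isopropyl member, a gap of 1.5 kcal/mol with the 4-nitrophenyl member as the lower. Between B3LYP-D3(BJ)/def2-SVP and ωB97M-V/def2-TZVP the two barriers move by +8.6 kcal/mol (the 4-nitrophenyl member) and +10.0 kcal/mol (the isopropyl member); with its sign, as the isopropyl member's barrier less the 4-nitrophenyl member's, the gap reads +0.1 kcal/mol and then +1.5 kcal/mol: a move of 1.4 kcal/mol. Taking the counted pairs of the class together, 562 pairs of 457 reactions, the median size of a barrier's move is 10.3 kcal/mol, that of a gap's move 0.5 kcal/mol; 1.1 kcal/mol or less holds for eight of ten gaps; where the gap is called at B3LYP-D3(BJ)/def2-SVP, in 276 pairs, the order holds at ωB97M-V/def2-TZVP in 214, turns in none and is too close to call in 62; this pair is among those counted. Should a further pair of this class come up, what the gap is at B3LYP-D3(BJ)/def2-SVP serves as the estimate at ωB97M-V/def2-TZVP, and 1.1 kcal/mol is what eight of ten keep within; a barrier by itself moves by 10.3 kcal/mol in the median, at least twice as far as a gap (0.5 kcal/mol); these numbers are on the change of level alone, not on how true either level is. Here the gap moves by 1.4 kcal/mol and so lies beyond the 1.1 kcal/mol that eight of ten keep; the order of the two is too close to call at B3LYP-D3(BJ)/def2-SVP and called at ωB97M-V/def2-TZVP, with the 4-nitrophenyl member the lower.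

How often such an estimate holds was counted on some computed cases of the class; for further cases it may hold less often.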